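`C[C@@H:7]([O:1][CH:8]=[CH2:4])[C:3]#[C:2]c1ccc(F)cc1`

We have two bonds to settle on this board: C4-C2 has to form and O1-C7 has to break. Let us write the reaction out as drawn: `C[C@@H:7]([O:1][CH:8]=[CH2:4])[C:3]#[C:2]c1ccc(F)cc1>>C[CH:7]=[C:3]=[C:2](c1ccc(F)cc1)[CH2:4][CH:8]=[O:1]`. Take the left side slowly. O1 is bonded to two carbons, C8 and C7. C8 belongs to a vinyl group and carries a double bond to its methylene end, C4. C7 carries a methyl group and a hydrogen, and it is joined to C3. C3 and C2 are the two carbons of the triple bond, and C2 bears the fluorophenyl ring. Now the right side. C4 is a methylene group that links C2 to C8, and C8 with O1 makes an aldehyde group. The chain from C7 through C3 to C2 is an allene, with the methyl group still on C7 and the fluorophenyl ring still on C2.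

Other bonds are drawn differently too. C8-O1 rises to a double bond. C7-C3 rises to a double bond. C4-C8 drops to a single bond. C3-C2 is drawn triple on the left and double on the right. At the transition state the reacting atoms O1, C8, C4, C2, C3 and C7 form a ring of six atoms.

As drawn, from left to right, this step is a propargyl Claisen-type [3,3]-sigmatropic rearrangement to an allene. In the computed transition state, the group on the carbon losing its bond to oxygen is pseudo-axial: seen along the breaking bond, it lies nearer than that carbon's hydrogen to the carbon beyond the oxygen; the pseudo-equatorial arrangement was not computed, so this barrier is that of the pseudo-axial arrangement alone and is not shown to be the reaction's lowest.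

With that on the board, we walk the path from the reactant end. For the energies, barriers are counted from the minimum at the reactant end of the path; unless something else is named they are given in electronic energy, in the gas phase, at B3LYP-D3(BJ)/def2-SVP. For the bonds, bond orders are Wiberg bond orders in the IAO basis.

Where on the path does the transition state lie? The transition state comes at 40% of the stretch of the path in which the bonds change. We look there at C4-C2 and O1-C7: at 40% of the stretch of the path in which the bonds change the electronic energy at B3LYP-D3(BJ)/def2-SVP in the gas phase is 26.5 kcal/mol above the minimum at the reactant end of the path, with C4-C2 at 2.31 Å (bond order 0.28), O1-C7 at 1.93 Å (0.40). In the calculation the climb comes out as a barrier of 26.5 kcal/mol in electronic energy above the minimum at the reactant end of the path at B3LYP-D3(BJ)/def2-SVP in the gas phase. Beside it stands a barrier of 32.5 kcal/mol in electronic energy above the minimum at the reactant end of the path at ωB97M-V/def2-TZVP//B3LYP-D3(BJ)/def2-SVP in the gas phase.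

How far have the forming and breaking bonds come at this saddle point? The two forming and breaking bonds have made 42% of their change in bond order at the transition state, on average: by that measure (under 40% early, over 60% late) it is central; where it lies on the way, in per cent of the stretch, is another measure. Which of O1-C7 and C4-C2 has come further there? At the transition state, O1-C7 is further along than C4-C2. Do the two bonds change together or one after the other along the whole stretch? Along the path O1-C7 changes before C4-C2. O1-C7 is half changed at 36% of the stretch of the path in which the bonds change, and C4-C2 is half changed at 56% of that stretch. The path has a single stage.

Next we look at C4-C2 and O1-C7 again: at 96% of the stretch of the path in which the bonds change the electronic energy at B3LYP-D3(BJ)/def2-SVP in the gas phase is 1.6 kcal/mol below the minimum at the reactant end of the path, with C4-C2 at 1.60 Å (bond order 0.90), O1-C7 at 2.41 Å (0.03). The point at 96% of that stretch is not the path's end: its energy stands 18.9 kcal/mol above the minimum at the product end of the path. The calculation gives a reaction energy of -20.5 kcal/mol in electronic energy between the minima at the two ends of the path at B3LYP-D3(BJ)/def2-SVP in the gas phase.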